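The two reactants are `CS[CH:7]=[C:6]=O` and `CCO[CH:2]=[CH2:5]`. In the first, C7 carries a methylthio group and a hydrogen, and C6 is the middle carbon of the cumulated unit, doubly bonded to C7 on one side and to oxygen on the other. In the second, C2 bears the ethoxy group and C5 is the unsubstituted methylene end. The product `CCO[C@@H:2]1[C:6](=O)[C@@H:7](SC)[CH2:5]1` is a four-membered ring with a carbonyl group. To reach it, C6-C2 forms and C7-C5 forms. C7-C6 drops to a single bond, and C2-C5 drops to a single bond.

What would one expect from these drawings alone? The forecaster reasoned that the middle carbon C6 would be the electrophilic and most accessible site, so that the dominant interaction should begin there. It expected C6-C2 to change before C7-C5, with the second closure coming only as the ketene part twists into the ring. The forecaster thought that the methylthio group on C7 would add to this gap between the two bonds. It pictured one transition state but two stages, with one bond made and the other expected to form in a separate region of the descent. The forecaster judged that the transition state should be early, since the second bond would have only started and the alkene double bond would be only partly disturbed. The ethoxy group was expected to make the alkene a good nucleophile, and the forecaster concluded that the climb should be an easy one.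

Two conventions are needed to follow the path. On energies, unless something else is named, an energy here is an electronic energy at B3LYP-D3(BJ)/def2-SVP in the gas phase, and a barrier is counted from the complex of the two partners. On the bonds, the bond orders are of Wiberg's kind, in the IAO basis and the charges are IAO charges.

Where does the top of the path lie, and how do the two new bonds stand there? In the calculation, at 36% of the stretch of the path in which the bonds change the electronic energy at B3LYP-D3(BJ)/def2-SVP in the gas phase is 22.0 kcal/mol above the complex of the two partners, with C7-C5 at 2.61 Å (bond order 0.21), C6-C2 at 1.76 Å (0.57).

Which of the two bonds moves when? The blind forecast that C6-C2 would change before C7-C5 along the path holds: along the path C6-C2 changes before C7-C5.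

How is that summit to be placed within the whole of the bond changes? The forecast that the transition state would be early does not hold: judged by how far the bond changes have come, the transition state is central.

The thing to look at next is the ring closure at C7-C5, close to the product end of the stretch. There at 99% of the stretch of the path in which the bonds change the electronic energy at B3LYP-D3(BJ)/def2-SVP in the gas phase is 2.1 kcal/mol above the complex of the two partners, with C7-C5 at 1.71 Å (bond order 0.87), C6-C2 at 1.54 Å (0.90).

Do the changes fall into separate parts along the way? As to the shape of the path, the blind forecast that the path would run in two stages does not hold: along the path the bonds change in one stage.

How high is the climb? The optimised saddle point stands for a barrier of 22.0 kcal/mol in electronic energy above the complex of the two partners at B3LYP-D3(BJ)/def2-SVP in the gas phase. A single-point energy on the same geometries yields a barrier of 27.5 kcal/mol in electronic energy above the complex of the two partners at ωB97M-V/def2-TZVP//B3LYP-D3(BJ)/def2-SVP in the gas phase. On the height, the blind forecast of 13.0 kcal/mol for the barrier in electronic energy above the complex of the two partners at B3LYP-D3(BJ)/def2-SVP in the gas phase came out 9.0 kcal/mol too low.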